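A: On seeing the structures, the forecaster thought of an ethyl group that would have to hop from nitrogen to carbon inside one molecule. The reactant is `CCN(C)C(N)=C=N` and the product is `[H]/N=C(CC)\C(N)=N\C`.

B: Let me read the labels before we go on. With labels the reactant is `C[N:3]([C:1](N)=[C:9]=N)[CH2:4]C`. C4 is the methylene carbon of the ethyl group and it is bonded to N3. N3 is bonded to C1, and C1 is bonded to C9.

A: Yes. Between reactant and product C4-N3 breaks and C4-C9 forms. In the drawn structures C1-C9 drops to a single bond and C1-N3 rises to a double bond. The four reacting atoms N3, C1, C9 and C4 make up a ring of four atoms at the transition state.

B: What did the forecaster make of that ring?

A: The forecaster pictured the migrating carbon as bridging both partners, and it reasoned that this carbon could not keep good overlap with the two at once. It expected the angles at the central carbon to be badly compressed. The forecaster argued that the ethyl group carries nothing that would make the bridging carbon comfortable. From these points it expected a costly shift, and it guessed its barrier accordingly.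

B: And the geometry?

A: The forecaster expected the breaking bond to nitrogen to be stretched at the saddle point. It expected the forming bond to carbon to be somewhat longer than that, since it thought the new bond would be the less developed of the two. The forecaster judged breaking and making to be roughly balanced, so it guessed a central transition state.

B: Then the geometry of the calculation comes next. What does the saddle point look like?

A: The calculation gives C4-N3 at 2.06 Å and C4-C9 at 2.40 Å at the transition state.

B: How far has each bond changed there? We need a definition for that.

A: A word on terms: by bond order is meant the Wiberg bond order in the IAO basis, by charge the IAO charge, at B3LYP-D3(BJ)/def2-SVP on the data set's geometries. The calculation gives C4-N3 with a bond order of 0.41 at the transition state and C4-C9 with a bond order of 0.38. On the shares of change: C4-N3 has made 59% of its change in bond order, and C4-C9 has made 38% of its change in bond order. On the pair: the two forming and breaking bonds have made 48% of their change in bond order on average.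

B: And the two bonds inside the frame of the ring?

A: The calculation gives C1-C9 with a bond order of 1.05 and C1-N3 with a bond order of 1.55.

B: Now the energies. What is the convention?

A: For the energies, barriers are counted from the reactant as the data set optimised it on its own; unless something else is named they are given in electronic energy, in the gas phase, at B3LYP-D3/TZVP. Bond orders and charges are ours, at B3LYP-D3(BJ)/def2-SVP on the geometries of the RGD1 data set; the energies are that set's own, at B3LYP-D3/TZVP; the set assigned the saddle point to this reaction with a trained classifier, and it reports no path followed from it at a DFT level. The data set lists this step in the opposite direction: the side told here as the reactant is the one that it lists as the product, and the barrier told here is counted from the data set's own energies of the saddle point and of that side.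

B: How high is the climb?

A: The calculation gives a barrier in electronic energy at B3LYP-D3/TZVP in the gas phase (above the reactant as the data set optimised it on its own) that comes to 61.5 kcal/mol.

B: And the balance between the two sides?

A: The calculation gives a reaction energy of -37.8 kcal/mol in electronic energy at B3LYP-D3/TZVP in the gas phase (between the molecules of the two sides, each as the data set optimised it on its own). For the way back it gives a 99.3 kcal/mol reverse barrier in electronic energy at B3LYP-D3/TZVP in the gas phase (above the product as the data set optimised it on its own).

B: Then item by item. The breaking bond?

A: On C4-N3: the blind forecast of 2.00 Å for C4-N3 at the transition state was 0.06 Å too short, which counts as a hit.

B: The forming bond?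

A: On C4-C9: the forecast of 2.15 Å for C4-C9 was 0.25 Å too short.

B: The place of the transition state?

A: On that point: the blind forecast that the transition state would be central holds: the transition state is central.

B: And the barrier?

A: On the barrier: the blind forecast of 43.0 kcal/mol for the barrier in electronic energy at B3LYP-D3/TZVP in the gas phase (above the reactant as the data set optimised it on its own) was 18.5 kcal/mol too low.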